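The starting material `C[C:3](=[CH:5]N/[C:2](N)=[CH:4]\O)[CH3:6]` is an open chain: a dimethyl-substituted alkene carbon-carbon double bond, an amine nitrogen as the link, and a second alkene that carries an amino group and a hydroxyl group. The product `C[C:3]([CH:5]1N[C:2]1(N)[CH2:4]O)=[CH2:6]` holds a three-membered ring of two carbons and that nitrogen, with an isopropenyl group and a hydroxymethyl group on it. C4-H6 forms, C2-C5 forms, C6-H6 breaks.

Atom by atom, the IAO charge, at B3LYP-D3(BJ)/def2-SVP, in e at the reactant end of the path, then at the transition state, then at the product end: H6 0.13, 0.10, 0.11; C6 -0.38, -0.36, -0.33; C3 -0.04, 0.00, 0.03; C5 -0.06, -0.13, -0.08; C2 0.06, 0.24, 0.20; C4 0.07, -0.08, -0.05.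

C4 is the alkene carbon that bears the hydroxyl group, the one that takes up the hydrogen from the methyl group, and the largest shift toward negative charge among the named atoms on the way to the transition state is C4's: 0.15 e. Its neighbour C2 carries both nitrogens, the free amino group and the linking amine, and becomes a ring carbon in the product; among the named atoms C2 has become more positive by 0.18 e on the way to the transition state, more than any other. Of the whole shift in charge on the named atoms the larger part lies before the transition state.

Once more in the order reactant end of the path, transition state, product end, the bonds that change have these Wiberg orders (IAO basis, at B3LYP-D3(BJ)/def2-SVP): C4-H6 0.00, 0.46, 0.94; C2-C5 0.01, 0.26, 0.93; C6-H6 0.95, 0.45, 0.00; C6-C3 1.03, 1.32, 1.88; C3-C5 1.78, 1.50, 1.00; C2-C4 1.74, 1.28, 0.96.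

C6-H6 is the bond from a methyl carbon to its hydrogen, and C2-C5 is the carbon-carbon edge of the three-membered ring, joining the two carbons that flank the linking nitrogen. In the calculation, at the transition state C6-H6, which breaks, has gone through 53% of its change in bond order, the most among the bonds that form or break, and C2-C5, which forms, through 27%, the least. Reactant end of the path, transition state, product end: in that order, the sum of the Wiberg orders of the changing bonds that end at one atom: C4 (C4-H6 and C2-C4): 1.74, 1.74, 1.90, the transition state's neither the lowest nor the highest of the three by as much as 0.10; C2 (C2-C5 and C2-C4): 1.75, 1.54, 1.89, the transition state's the lowest of the three.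

The hydrogen transfer from the methyl group and the closure of the nitrogen ring belong to the same step, through a ring of six reacting atoms at the transition state. For this step the calculation gives a barrier of 70.7 kcal/mol in electronic energy above the minimum at the reactant end of the path at ωB97M-V/def2-TZVP//B3LYP-D3(BJ)/def2-SVP in the gas phase.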